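`COC(=O)C[N:5]=[N+:8]=[N-:4].FC(F)[C:6]#[CH:1]>>COC(=O)C[n:5]1[n:8][n:4][cH:1][c:6]1C(F)F`

`COC(=O)C[N:5]=[N+:8]=[N-:4].c1cc([C:6]#[CH:1])ccn1>>COC(=O)C[n:5]1[n:8][n:4][cH:1][c:6]1-c1ccncc1`

As drawn, from left to right, either reaction is a 1,3-dipolar cycloaddition of an azide to an alkyne.

The azide is the same in the difluoromethyl member and the 4-pyridyl member: methyl azidoacetate, `COC(=O)C[N:5]=[N+:8]=[N-:4]`, a methyl ester whose methylene carbon carries the azide chain. N5 is the nitrogen bound to that methylene carbon, N8 the central nitrogen and N4 the terminal nitrogen; N8 bears the formal positive charge and N4 the formal negative charge. The partner in each member is a terminal alkyne with the triple bond C6-C1, where C1 carries a hydrogen and C6 carries a substituent. Two bonds form in both members: N5-C6 and N4-C1. No bond breaks in the drawing. The atoms N5, N8, N4, C1 and C6 close a five-membered ring, and C6-C1 ends as a ring bond in place of a triple bond. The one group that is changed stands on C6. In the difluoromethyl member, `[CH:1]#[C:6]C(F)F`, it is a carbon bearing two fluorine atoms and one hydrogen. In the 4-pyridyl member, `[CH:1]#[C:6]c1ccncc1`, it is a pyridine ring joined through the carbon opposite its ring nitrogen. This group therefore sits directly on a reacting atom, one that gains the new bond N5-C6. The ester group lies further off, beyond the methylene carbon on N5. The products are the neutral triazoles `COC(=O)C[n:5]1[n:8][n:4][cH:1][c:6]1C(F)F` and `COC(=O)C[n:5]1[n:8][n:4][cH:1][c:6]1-c1ccncc1`: N5 bears the methylene ester arm, the neighbouring C6 bears the changed group, and C1 bears its hydrogen.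

Both kinds of energy are computed on one set of geometries, optimised at B3LYP-D3(BJ)/def2-SVP, with the harmonic frequencies from there; the two barriers have the same kind of zero: the separated molecules; every barrier below is computed at B3LYP-D3(BJ)/def2-SVP in the gas phase; two barriers that lie 1.0 kcal/mol or less apart count as too close to call; 298.15 K and 1 atm, ideal gas, are the conditions of the free energies; the free energy, unlike the electronic energy, counts that two separate molecules give up free motion to reach one saddle point.

The barriers in electronic energy are 7.6 kcal/mol for the difluoromethyl member and 11.8 kcal/mol for the 4-pyridyl member; between the two lies a gap of 4.2 kcal/mol, the difluoromethyl member being the lower.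

The difluoromethyl member comes to a barrier of 21.3 kcal/mol in free energy, the 4-pyridyl member to one of 25.1 kcal/mol: the difluoromethyl member has the lower barrier, by 3.8 kcal/mol.

The barriers move by +13.7 kcal/mol for the difluoromethyl member and by +13.3 kcal/mol for the 4-pyridyl member between electronic energy and free energy; the 4-pyridyl member's barrier less the difluoromethyl member's makes a gap of +4.2 kcal/mol before the change and of +3.8 kcal/mol after, a move of 0.4 kcal/mol.

Among 420 counted pairs that 327 reactions of the class form, 12.5 kcal/mol is the median size of a barrier's move and 0.5 kcal/mol that of a gap's; eight of ten gaps move by 1.0 kcal/mol or less; counted over the 226 pairs whose gap is called in electronic energy: the same order in free energy in 165, the other order in 3, too close to call in 58; the count takes in this pair too.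

Where a further pair of the class comes in, the gap in electronic energy carries over to free energy as it is, within 1.0 kcal/mol in eight cases of ten; the barriers themselves move at least twice as far: 12.5 kcal/mol in the median against 0.5 kcal/mol; none of these numbers says how accurate the harmonic treatment is.

The gap of this pair moves by 0.4 kcal/mol, which lies within the 1.0 kcal/mol that covers eight cases of ten; and the order stands: the lower barrier is the difluoromethyl member's in electronic energy and in free energy.

How often such an estimate holds was counted on some computed cases of the class; for further cases it may hold less often.

Outside that comparison, on the same geometries, the more reliable ωB97M-V/def2-TZVP gives electronic barriers of 14.3 kcal/mol for the difluoromethyl member and 19.1 kcal/mol for the 4-pyridyl member.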